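`CO[C:5](=[CH2:9])[CH2:1][O:4][C:3](SC)=[S:8]`

A: C5 carries a methoxy group and the methylene end C9, and its other neighbour is C1, which bears O4. O4 is joined to C3, and C3 carries a methylthio group and the thiocarbonyl sulfur S8. The step as drawn is `CO[C:5](=[CH2:9])[CH2:1][O:4][C:3](SC)=[S:8]>>CO[C:5]([CH2:9][S:8][C:3](SC)=[O:4])=[CH2:1]`.

B: Which bonds change?

A: S8-C9 forms and O4-C1 breaks. C3-O4 rises to a double bond, and S8-C3 drops to a single bond. C5-C9 drops to a single bond, and C1-C5 rises to a double bond.

A: As drawn, from left to right, this step is a concerted [3,3] rearrangement of an O-allylic thiono compound to the S-allylic thiolo compound.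

A: At the saddle point the reacting atoms form a ring of six atoms, in the boat shape.

B: What would one expect for the barrier from the structures alone?

A: The forecaster reasoned that the methoxy group on C5 would lend electron density to the allyl fragment. It thought that this should lower the barrier slightly. The forecaster judged that a boat path should lie above a chair path. It expected the long bonds of sulfur to soften that gap somewhat.

B: And the energy of the whole step?

A: The forecaster argued that a carbon-oxygen double bond would be much stronger than a carbon-sulfur double bond. It reasoned that the single bonds would differ less. It expected the step to run clearly downhill.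

B: How high is the climb in the calculation?

A: The level is ωB97M-V/def2-TZVP//B3LYP-D3(BJ)/def2-SVP in the gas phase and the energies are given in electronic energy, unless something else is named; a barrier is counted from the reactant at its lowest located minimum. On that footing the boat saddle point has a barrier of 32.9 kcal/mol in electronic energy above the reactant at its lowest located minimum at ωB97M-V/def2-TZVP//B3LYP-D3(BJ)/def2-SVP in the gas phase. On this climb, the blind forecast of 31.0 kcal/mol for the barrier in electronic energy above the reactant at its lowest located minimum at ωB97M-V/def2-TZVP//B3LYP-D3(BJ)/def2-SVP in the gas phase was 1.9 kcal/mol too low, which counts as a hit.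

B: Where else can the count begin?

A: The path has a starting point of its own, and there the calculation reports a barrier of 32.9 kcal/mol in electronic energy above the minimum at the reactant end of the path at ωB97M-V/def2-TZVP//B3LYP-D3(BJ)/def2-SVP in the gas phase.

B: Does the method move the number, on these same geometries?

A: The barrier in electronic energy above the reactant at its lowest located minimum in the gas phase, always with the saddle point and the minima on both sides as optimised at B3LYP-D3(BJ)/def2-SVP, comes to 26.3 kcal/mol at B3LYP-D3(BJ)/def2-SVP, 25.6 kcal/mol at B3LYP-D3(BJ)/def2-TZVP, 30.0 kcal/mol at PBE0-D3(BJ)/def2-SVP, 29.7 kcal/mol at PBE0-D3(BJ)/def2-TZVP and 32.9 kcal/mol at ωB97M-V/def2-TZVP.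

B: And the shift against the geometry's own level?

A: Staying with the same functional, going from B3LYP-D3(BJ)/def2-SVP to B3LYP-D3(BJ)/def2-TZVP//B3LYP-D3(BJ)/def2-SVP, in electronic energy in the gas phase, moves the barrier, counted from the reactant at its lowest located minimum, by 0.7 kcal/mol, which counts as about the same.

B: And with the other functional?

A: Going from B3LYP-D3(BJ)/def2-SVP to PBE0-D3(BJ)/def2-SVP//B3LYP-D3(BJ)/def2-SVP, in electronic energy in the gas phase, raises the barrier, counted from the reactant at its lowest located minimum, by 3.7 kcal/mol. In the same comparison, going from B3LYP-D3(BJ)/def2-SVP to PBE0-D3(BJ)/def2-TZVP//B3LYP-D3(BJ)/def2-SVP, in electronic energy in the gas phase, raises the barrier, counted from the reactant at its lowest located minimum, by 3.4 kcal/mol.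

B: Where does the step lead?

A: The separate molecules give a -16.1 kcal/mol reaction energy in electronic energy between the separate, relaxed molecules of the two sides at ωB97M-V/def2-TZVP//B3LYP-D3(BJ)/def2-SVP in the gas phase. The blind forecast of -13.0 kcal/mol for the reaction energy in electronic energy between the separate, relaxed molecules of the two sides at ωB97M-V/def2-TZVP//B3LYP-D3(BJ)/def2-SVP in the gas phase was 3.1 kcal/mol too high.

B: And between the ends of the path?

A: The path ends on a -10.1 kcal/mol reaction energy in electronic energy between the minima at the two ends of the path at B3LYP-D3(BJ)/def2-SVP in the gas phase. These ends also carry a -11.4 kcal/mol reaction energy in electronic energy between the minima at the two ends of the path at ωB97M-V/def2-TZVP//B3LYP-D3(BJ)/def2-SVP in the gas phase.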